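Reactant end of the path, notes for later. Every bond here stands as drawn on the left of this scheme: `C[CH:4]=[N+:1]=[N-:6].c1ccc([N:5]=[C:9]=[S:2])cc1>>C[C@H:4]1[N:1]=[N:6]/[C:9](=[N:5]\c2ccccc2)[S:2]1`.

As drawn, from left to right, this step is a 1,3-dipolar cycloaddition of a diazo compound to an isothiocyanate.

This way round at the carbon-sulfur double bond is one of several ways in which these two partners could add: at either double bond of the isothiocyanate group, and either way round at each; calculation alone does not settle which way such partners take in an experiment.

Now the atoms, read off the labels. On the left, `C[CH:4]=[N+:1]=[N-:6]` has a chain of three atoms to track: C4, which carries the methyl group and one hydrogen, then N1 with the formal plus charge, then N6 with the formal minus charge at the open end. In `c1ccc([N:5]=[C:9]=[S:2])cc1` the central atom is C9, double-bonded to S2 on one side and to N5 on the other, and N5 carries the phenyl ring. On the right stands `C[C@H:4]1[N:1]=[N:6]/[C:9](=[N:5]\c2ccccc2)[S:2]1`.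

The product as drawn holds a five-membered ring, and a nitrogen bearing the phenyl ring is double-bonded to that ring from outside it. Walking round by labels: C4 is bonded to S2, S2 to C9, C9 to N6, N6 to N1, and N1 back to C4. Two bonds form: C4-S2 and N6-C9. C4-N1 drops to a single bond, and so does S2-C9. N1-N6 and C9-N5 are drawn double on both sides of the scheme.

Two conventions for everything below. Bond orders are Wiberg bond orders in the IAO basis. Unless the sentence names something else, read every energy as electronic energy at B3LYP-D3(BJ)/def2-SVP in the gas phase and every barrier as measured from the complex of the two partners.

The atoms to watch on the way are the pairs C4 with S2 and N6 with C9. Keeping my eyes on C4-S2 and N6-C9: 25% of the way along the stretch of the path in which the bonds change, the electronic energy at B3LYP-D3(BJ)/def2-SVP in the gas phase lies 19.6 kcal/mol above the complex of the two partners; C4-S2 measures 2.60 Å (bond order 0.15), N6-C9 measures 2.29 Å (0.19).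

How high is the top of the climb? The calculation gives a barrier of 23.5 kcal/mol at B3LYP-D3(BJ)/def2-SVP in the gas phase, in electronic energy, above the complex of the two partners, with a barrier of 23.8 kcal/mol at ωB97M-V/def2-TZVP//B3LYP-D3(BJ)/def2-SVP in the gas phase, in electronic energy, above the complex of the two partners right beside it.

Where on the path does that top lie? The transition state lies at 44% of the stretch of the path in which the bonds change.

And how far have the two forming bonds come at that point? At the transition state the two forming bonds stand, on average, at 38% of their change in bond order; under 40% counts as early and over 60% as late, so it is early; the per cent of the stretch measures something else, the place on the way.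

Is one of the two further along there? C4-S2 and N6-C9 are about equally far along at the transition state.

Do C4-S2 and N6-C9 change together or one after the other? Along the path C4-S2 and N6-C9 change together.

When has each of them made half of its change? C4-S2 has made half of its change by 52% of the stretch of the path in which the bonds change, and N6-C9 has made half of its change by 55% of that stretch. The path has a single stage.

Then C4-S2 and N6-C9 once more: 97% of the way along the stretch of the path in which the bonds change, the electronic energy at B3LYP-D3(BJ)/def2-SVP in the gas phase lies 3.0 kcal/mol below the complex of the two partners; C4-S2 measures 1.98 Å (bond order 0.90), N6-C9 measures 1.52 Å (0.96).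

The path goes on beyond the point at 97% of that stretch: the energy there is still 5.1 kcal/mol above the minimum at the product end of the path.

The step comes out with a -8.1 kcal/mol reaction energy at B3LYP-D3(BJ)/def2-SVP in the gas phase, in electronic energy, between the minima at the two ends of the path. With the geometries unchanged, a better level, ωB97M-V/def2-TZVP, gives this step a reaction energy of -16.7 kcal/mol.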